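`C[C:3]#[CH:8].COC(=O)C[S:2][OH:5]`

What stays the same comes first. Both reactions start from the same alkyne, `C#CC`. Both bring a sulfur that carries O5 and H5 on the oxygen. I write one reaction out in full: `C[C:3]#[CH:8].COC(=O)C[S:2][OH:5]>>COC(=O)C[S@:2](/[CH:8]=[CH:3]/C)=[O:5]`.

I read it atom by atom. H5 leaves O5 and lands on C3. S2 bonds to C8, the terminal alkyne carbon. Two bonds form, C3-H5 and C8-S2, and one breaks, O5-H5.

Now the one change. One member has a (methoxycarbonyl)methyl group on S2, in `COC(=O)C[S:2][OH:5]`. The other has a cyclopentyl group there, in `[OH:5][S:2]C1CCCC1`. The varied group sits directly on S2, and S2 gains a bond in this step. Everything else in the drawing is identical. That gives me my questions. What happens to the barrier? What happens at S2? Does the hydrogen transfer change its character?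

I take the barrier now. What follows is electronic energy at ωB97M-V/def2-TZVP on geometries from B3LYP-D3(BJ)/def2-SVP in the gas phase, with each barrier counted from the separated molecules, wherever nothing else is named. On the barrier, from the cyclopentyl member to the (methoxycarbonyl)methyl member the barrier in electronic energy above the separated molecules at ωB97M-V/def2-TZVP//B3LYP-D3(BJ)/def2-SVP in the gas phase goes up by 2.8 kcal/mol, from 17.0 kcal/mol to 19.8 kcal/mol.

Next I look inside each transition state. Charges are IAO charges and bond orders are Wiberg bond orders in the IAO basis, at B3LYP-D3(BJ)/def2-SVP. The group stands on S2. The bond to ask about is C8-S2, and I begin with the charge on its sulfur. The charge on S2 at the transition state of the (methoxycarbonyl)methyl member, 0.64 e, is more positive than that at the transition state of the cyclopentyl member, 0.60 e.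

I widen the view to all three bonds and the other reacting atoms. The two members are about the same in the mean share of their change in bond order that the three forming and breaking bonds have made, the charge on C3, the charge on C8, the charge on O5 and the charge on H5, all at the transition state.

Now I follow H5 on its way from O5 to C3. O5-H5 and C3-H5 are about equally far along at the transition state of the (methoxycarbonyl)methyl member. I check the other member too. O5-H5 and C3-H5 are about equally far along at the transition state of the cyclopentyl member.

How evenly do the bonds change overall? The calculation finds a synchronicity of 0.97 at the transition state of the (methoxycarbonyl)methyl member and a synchronicity of 0.92 at the transition state of the cyclopentyl member.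

Where does each step end? I look at one product, `C/[CH:3]=[CH:8]/[S@:2](=[O:5])CC(=O)OC`, and its partner, `C/[CH:3]=[CH:8]/[S@@:2](=[O:5])C1CCCC1`. Each is drawn with S2 on C8 and the former H5 on C3. The reaction energy in electronic energy between the separate, relaxed molecules of the two sides at ωB97M-V/def2-TZVP//B3LYP-D3(BJ)/def2-SVP in the gas phase for the (methoxycarbonyl)methyl member, -26.4 kcal/mol, is higher than that for the cyclopentyl member, -30.7 kcal/mol.

I take one more look at the two barriers. The barrier in electronic energy above the separated molecules at B3LYP-D3(BJ)/def2-SVP in the gas phase for the cyclopentyl member, 11.1 kcal/mol, is lower than that for the (methoxycarbonyl)methyl member, 13.7 kcal/mol.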